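`C=N[CH:10]1[O:11][CH:4](C)[O:3]1>>C=N[CH:10]=[O:3].C[CH:4]=[O:11]` is the first reaction. `[H]/N=[C:12]1\[N:7]2/[C:8](=C(\C)N)[CH:5]12>>CC(N)=[C:8]=[CH:5][N:7]=[C:12]=N` is the second reaction. Do the two barriers keep their order and their distance from each other on the way from electronic energy to free energy?

I hold that question open and read the drawings. I begin with the first reaction. The reactant is `C=N[CH:10]1[O:11][CH:4](C)[O:3]1`. I see one ring of four atoms, two carbons and two oxygens in alternation. Going round I meet C10, O11, C4, O3, and then C10 again. Each ring carbon carries one hydrogen. C10 also carries a nitrogen, and that nitrogen is doubly bonded to a terminal methylene carbon. C4 carries a methyl group. Each oxygen bridges the two ring carbons and bears nothing else.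

Now the change. C10-O11 breaks. C4-O3 breaks. These two bonds stand opposite each other in the ring. The other two ring bonds stay. C10-O3 rises to a double bond. C4-O11 rises to a double bond. I commit to that reading: the ring is cut across, and each carbon keeps one oxygen. The products are `C=N[CH:10]=[O:3]` and `C[CH:4]=[O:11]`. The molecule with C10 has a formyl group on the nitrogen of the methylene imine unit. The molecule with C4 is acetaldehyde, a methyl group on a carbonyl carbon. New at the end are two carbonyl groups and two separate molecules. Gone is the ring. In the transition state the reacting atoms form a ring of four atoms.

Next, the second reaction. The reactant is `[H]/N=[C:12]1\[N:7]2/[C:8](=C(\C)N)[CH:5]12`. I see two rings of three atoms each, fused along one shared bond. N7 and C5 are the two shared atoms. C12 is the third atom of one small ring, C8 the third atom of the other. C12 is doubly bonded to an outside nitrogen that bears a hydrogen. C8 is doubly bonded to an outside carbon, and that carbon bears a methyl group and an amino group. C5 carries one hydrogen. N7 has three ring bonds and no hydrogen.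

Now the change here. C5-C12 breaks. N7-C8 breaks. One bond goes from each small ring. C5-C8 rises to a double bond. N7-C12 rises to a double bond. N7 and C5 remain joined, and everything stays in one molecule. The product is `CC(N)=[C:8]=[CH:5][N:7]=[C:12]=N`, an open chain. C8 now holds two double bonds, one to the outside carbon and one to C5. C12 does likewise, with one to N7 and one to the outside nitrogen. New at the end are two cumulated pairs of double bonds in one chain. Gone are the two small rings. In the transition state the reacting atoms C5, C12, N7 and C8 form a ring of four atoms.

I set the drawings side by side. In each, four atoms make a cycle, two opposite bonds of that cycle break, and the two remaining bonds rise to double bonds. In each, the atoms that end up doubly bonded were already joined at the start. The differences are plain too. One cycle is built of carbon and oxygen, the other of carbon and nitrogen. One reactant has a single ring, the other a fused pair. The groups on the ring carbons differ, and one end state has carbonyl groups where the other has cumulated double bonds. Where do the two stand on the count of molecules and on hydrogen? The first reaction turns one molecule into two, the second reaction one into one; in neither is a hydrogen among the atoms whose bonds form or break.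

Now I need energies, and a convention for them. Each barrier is counted from the minimum at the reactant end of the path; all stand at ωB97M-V/def2-TZVP on geometries from B3LYP-D3(BJ)/def2-SVP in the gas phase. Temperature 298.15 K; zero-point and thermal terms from the frequencies at B3LYP-D3(BJ)/def2-SVP. From electronic energy to free energy, the first reaction's barrier in kcal/mol reads 31.8, 29.1 (zero-point energy added), 29.5 (enthalpy), 28.7 (free energy, harmonic, 1 atm), 28.6 (free energy, low modes after Grimme, 1 M). For the second reaction, in kcal/mol: 28.9 in electronic energy, 27.2 with zero-point energy, 27.3 as an enthalpy, 26.8 as a free energy (harmonic, 1 atm), 26.9 as a free energy (low modes after Grimme, 1 M).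

What does zero-point energy do in each? In the calculation, zero-point energy shifts the first reaction's barrier by -2.7 kcal/mol and the second reaction's by -1.7 kcal/mol; 1.0 kcal/mol lies between the two steps, and the lower one is the first reaction's. Which single step is the largest in size? Along both rows, the largest single step in size is the same in both reactions, zero-point energy: -2.7 kcal/mol in the first, -1.7 kcal/mol in the second. How do these zero-point steps sit among other computed reactions of their kinds? The first reaction's zero-point step, -2.7 kcal/mol, lies between the first and the last tenth of the 1,593 computed reactions in which one molecule ends as more: median -4.2 kcal/mol, first and last tenth -6.1 kcal/mol and -2.3 kcal/mol. Among the 5,426 computed reactions in which one molecule stays one the zero-point step has a median of -2.2 kcal/mol and its first and last tenth at -3.9 kcal/mol and -0.9 kcal/mol: the second reaction's, -1.7 kcal/mol, lies between these two tenths. What does the change of standard state do? From 1 atm to 1 M neither free-energy barrier moves: in each reaction one species becomes one saddle point. I return to my opening question: in electronic energy the first reaction's barrier is the higher by 2.9 kcal/mol, in free energy (low modes after Grimme, 1 M) by 1.7 kcal/mol: the gap has shrunk by 1.2 kcal/mol. And how often does this show among such pairs? The zero-point step is the lower for the reaction whose molecule ends as more, as in 66 of 100 pairs of this kind.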